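`C[N+:7](C)([O-:3])[CH2:6]/[CH:2]=[CH:5]/C1CC1>>C[N:7](C)[O:3][C@@H:5](C1CC1)[CH:2]=[CH2:6]`

`C[N+:7](C)([O-:3])[CH2:6]/[CH:2]=[CH:5]/c1cccc(Cl)c1>>C[N:7](C)[O:3][C@H:5](c1cccc(Cl)c1)[CH:2]=[CH2:6]`

Taken from left to right as drawn, each of the two reactions is a [2,3]-Meisenheimer rearrangement of an allylic amine oxide.

One group is changed between the two: C5 bears a cyclopropyl ring in the cyclopropyl member and a 3-chlorophenyl ring in the 3-chlorophenyl member. On the left-hand side of each reaction stands an allylic amine oxide: N7 carries two methyl groups and the formal positive charge, O3 carries the formal negative charge, and C6 links N7 to the allyl chain C6, C2, C5. On the right-hand side stands a neutral molecule in which that chain is attached through C5 to O3, and C6 is a terminal methylene end. C5-O3 is a new bond on the right-hand side, and C6-N7 is lost. C2-C6 rises to a double bond, and C5-C2 drops to a single bond. On the right-hand side C5 is a stereocentre bearing one hydrogen. The changed group sits directly on C5, an atom whose bonds change, on both sides of each reaction: at the alkene end of the chain on the left-hand side, and on the carbon bearing O3 on the right-hand side. The chlorine of the 3-chlorophenyl ring stands meta to the ring carbon bonded to C5.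

The reaction energies compared are electronic ones, from the single level B3LYP-D3(BJ)/def2-SVP; structures are not part of the comparison: reactants and products are the gas-phase ones in both media; a reaction energy is, for both members, the difference between the reactant and the product, each at its lowest located minimum, left-hand side subtracted from right-hand side; reaction energies are ranked with their signs, the more negative being the lower, and not ranked at 1.0 kcal/mol or less apart.

The reaction energies in the gas phase are -14.2 kcal/mol (the cyclopropyl member) and -12.5 kcal/mol (the 3-chlorophenyl member): a difference of 1.7 kcal/mol, and the cyclopropyl member lies lower.

The cyclopropyl member has a reaction energy of -7.6 kcal/mol in a conductor-like polarizable continuum model of acetonitrile, the 3-chlorophenyl member one of -4.9 kcal/mol; the two differ by 2.7 kcal/mol, with the cyclopropyl member the lower.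

On paper, the 3-chlorophenyl member's reaction forwards and the cyclopropyl member's backwards add up to an exchange, whose energy is the 3-chlorophenyl member's reaction energy less the cyclopropyl member's.

The step from the gas phase to the conductor-like model of acetonitrile changes the reaction energy of the cyclopropyl member by +6.6 kcal/mol and that of the 3-chlorophenyl member by +7.6 kcal/mol; that takes the difference from +1.7 kcal/mol to +2.7 kcal/mol: a change of 1.0 kcal/mol.

The count for this class covers 128 pairs built from 81 reactions: this change of medium shifts a reaction energy by 6.6 kcal/mol and the difference within a pair by 0.8 kcal/mol, median sizes; in eight pairs out of ten the difference changes by at most 1.3 kcal/mol; of 81 pairs with a lower member in the gas phase, that member is still the lower in the conductor-like model of acetonitrile in 72, the other one in none, and the call is too close in 9; this pair is one of the pairs counted for the class.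

Given a further pair from this class, take the difference in the conductor-like model of acetonitrile to be its value in the gas phase: within 1.3 kcal/mol of that value eight times out of ten; of the 81 ranked pairs the ranking survives in 72; single reaction energies are shifted at least twice as much, 6.6 kcal/mol against 0.8 kcal/mol in the median; the 1.3 kcal/mol reflects how the differences scatter, not how accurate the continuum model is.

In this pair the difference changes by 1.0 kcal/mol, within the rule's 1.3 kcal/mol; the ranking is the same both times: the cyclopropyl member lies lower in the gas phase and in the conductor-like model of acetonitrile.

How often such an estimate holds was counted on some computed cases of the class; for further cases it may hold less often.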